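Student: People quote several numbers for the barrier of a single step. What does "the barrier" mean for this one?

Tutor: Start with what is drawn: `C1CC[CH:9]=[N+:4]([O-:8])C1.c1cc([C:5]#[CH:1])co1>>c1cc([C:5]2=[CH:1][O:8][N:4]3CCCC[C@@H:9]32)co1`. On the left is a six-membered ring in which C9, carrying one hydrogen, is double-bonded to N4. N4 carries a formal positive charge and is bonded to O8, which carries a formal negative charge. In the partner, C5 and C1 are joined by a triple bond; C5 bears a furan ring and C1 bears a hydrogen. Two bonds form, C9-C5 and O8-C1. C9-N4 drops to a single bond, and C5-C1 stands as a double bond in the product, inside a new five-membered ring of C9, N4, O8, C1 and C5.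

As drawn, from left to right, this step is a 1,3-dipolar cycloaddition of a nitrone to an alkyne.

How high is the saddle point on the way there? And how does that number respond when we change the kind of energy, the level or the medium? We need a convention before we can say: unless something else is named, barriers are counted from the separated molecules and given in electronic energy, in the gas phase, at ωB97M-V/def2-TZVP//B3LYP-D3(BJ)/def2-SVP. On that footing, the calculation gives a 12.8 kcal/mol barrier in electronic energy above the separated molecules at ωB97M-V/def2-TZVP//B3LYP-D3(BJ)/def2-SVP in the gas phase.

Now go through the kinds of energy in turn. Zero-point energy is the vibrational energy that a molecule retains even in its lowest vibrational state. With that term included, the step has a 13.8 kcal/mol barrier in electronic energy with zero-point energy above the separated molecules at ωB97M-V/def2-TZVP//B3LYP-D3(BJ)/def2-SVP in the gas phase. Enthalpy comes next, with a 13.5 kcal/mol barrier in enthalpy above the separated molecules at ωB97M-V/def2-TZVP//B3LYP-D3(BJ)/def2-SVP in the gas phase. Free energy follows, with a 26.0 kcal/mol barrier in free energy (harmonic, 1 atm) above the separated molecules at ωB97M-V/def2-TZVP//B3LYP-D3(BJ)/def2-SVP in the gas phase. Giving the low modes their separate treatment yields a 27.2 kcal/mol barrier in free energy (low modes after Grimme, 1 atm) above the separated molecules at ωB97M-V/def2-TZVP//B3LYP-D3(BJ)/def2-SVP in the gas phase. The other standard state brings a 24.1 kcal/mol barrier in free energy (harmonic, 1 M) above the separated molecules at ωB97M-V/def2-TZVP//B3LYP-D3(BJ)/def2-SVP in the gas phase, and with the low modes treated as before, a 25.4 kcal/mol barrier in free energy (low modes after Grimme, 1 M) above the separated molecules at ωB97M-V/def2-TZVP//B3LYP-D3(BJ)/def2-SVP in the gas phase.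

Now keep the structures and ask about the level. One set of structures, the saddle point and the minima on both sides as optimised at B3LYP-D3(BJ)/def2-SVP, gives a barrier in electronic energy above the separated molecules in the gas phase of 8.3 kcal/mol at B3LYP-D3(BJ)/def2-SVP, 14.4 kcal/mol at M06-2X/def2-TZVP, 13.8 kcal/mol at ωB97X-D/6-311+G(d,p) and 12.8 kcal/mol at ωB97M-V/def2-TZVP. Taken one at a time, in electronic energy in the gas phase, the change from B3LYP-D3(BJ)/def2-SVP to M06-2X/def2-TZVP//B3LYP-D3(BJ)/def2-SVP raises the barrier, counted from the separated molecules, by 6.1 kcal/mol, and in electronic energy in the gas phase, the change from B3LYP-D3(BJ)/def2-SVP to ωB97X-D/6-311+G(d,p)//B3LYP-D3(BJ)/def2-SVP raises the barrier, counted from the separated molecules, by 5.5 kcal/mol.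

Last comes the medium. The barrier, counted from the separated molecules, rises by 4.5 kcal/mol on the way from the gas phase into a conductor-like polarizable continuum model of acetonitrile, at B3LYP-D3(BJ)/def2-SVP, in electronic energy, and the barrier, counted from the separated molecules, rises by 3.9 kcal/mol on the way from the gas phase into the SMD (solvation model based on density) continuum model of acetonitrile, at B3LYP-D3(BJ)/def2-SVP, in electronic energy. Then the other solvent: the barrier, counted from the separated molecules, rises by 2.5 kcal/mol on the way from the gas phase into a conductor-like polarizable continuum model of toluene, at B3LYP-D3(BJ)/def2-SVP, in electronic energy, and the barrier, counted from the separated molecules, rises by 2.7 kcal/mol on the way from the gas phase into the SMD (solvation model based on density) continuum model of toluene, at B3LYP-D3(BJ)/def2-SVP, in electronic energy.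

Where does the step lead? It closes with a reaction energy that comes to -38.2 kcal/mol in electronic energy between the minima at the two ends of the path at B3LYP-D3(BJ)/def2-SVP in the gas phase. The calculation also reports a reaction energy that comes to -39.9 kcal/mol in electronic energy between the minima at the two ends of the path at ωB97M-V/def2-TZVP//B3LYP-D3(BJ)/def2-SVP in the gas phase.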